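`N[C:2](N)=[NH:6]` and `[H]/N=[N:9]\[NH:11]C` are the two molecules from which the first reaction starts. `CN1C(=O)[CH:7]=[C:4]1C` and `[CH4:5]` are those of the second reaction.

In the first reaction one partner is guanidine. Its carbon C2 bears two amino groups by single bonds and the imine nitrogen N6 by a double bond, and N6 carries one hydrogen.

The other partner is a chain of three nitrogen atoms. One end is a nitrogen with one hydrogen, joined by a double bond to the middle nitrogen N9. N9 is joined by a single bond to N11, and N11 carries one hydrogen and a methyl group.

Four bonds are touched when these two meet. N11-C2 forms and N9-N6 forms. N11-N9 breaks. C2-N6 drops to a single bond. The four atoms C2, N6, N9 and N11 close a ring of four at the saddle point.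

`[H]/N=[N:9]\[NH:6][C:2](N)(N)[NH:11]C` is what results. The guanidine unit has been set into the nitrogen chain, between N9 and N11. C2 now has four single bonds, all to nitrogen: the two amino groups it had, N6, and the methylamino nitrogen N11. N6 keeps its hydrogen and now links C2 to N9, while the double bond from N9 to the terminal nitrogen stands untouched. No hydrogen changes its place: each is on the same atom at the end and at the start.

In the second reaction one partner is a ring of four atoms: a nitrogen, a carbonyl carbon and two carbons joined by a double bond. The ring nitrogen bears a methyl group and is an amide nitrogen, bonded to the carbonyl carbon on one side and to C4 on the other. C4 bears a methyl group too; C7, next to the carbonyl carbon, bears one hydrogen. The other partner is methane, with the carbon C5 and, of its four hydrogens, the one named H5.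

Methane adds across the double bond. C7-H5 forms and C4-C5 forms. C5-H5 breaks. C4-C7 drops to a single bond. Here too the reacting atoms, C4, C7, H5 and C5, close a ring of four at the saddle point.

`CN1C(=O)[CH2:7][C:4]1(C)[CH3:5]` is the product. The four-membered ring is still there, with its carbonyl group and its methyl group on nitrogen, now with single bonds only between the ring atoms. C4 carries two methyl groups, the old one and C5, and C7 has become a methylene group with H5 for its second hydrogen.

Read side by side, the drawings have several things in common. In each, a single bond of one partner opens and its two ends go to the two ends of a double bond of the other partner; in each, two bonds form, one breaks, and one double bond becomes single. They part in the atoms involved. In the first reaction the changing bonds lie among three nitrogens and one carbon, and a nitrogen-nitrogen bond opens. In the second reaction they lie among three carbons and one hydrogen, and a carbon-hydrogen bond opens. The first reaction has open chains throughout; the second keeps a ring from start to end. The second has an oxygen atom, the first none.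

On the count of molecules and on the hydrogen, in the second reaction a hydrogen is among the atoms whose bonds form or break, in the first reaction none is; both start from two molecules and end as one.

Each barrier is counted from the separated molecules; all stand at ωB97M-V/def2-TZVP on geometries from B3LYP-D3(BJ)/def2-SVP in the gas phase. Temperature 298.15 K; zero-point and thermal terms from a frequency calculation at B3LYP-D3(BJ)/def2-SVP.

The first reaction's barrier in kcal/mol: electronic energy 67.1; with zero-point energy 65.6; enthalpy 65.2; free energy (harmonic, 1 atm) 77.8; free energy (low modes after Grimme, 1 M) 76.1. From electronic energy to free energy, the second reaction's barrier in kcal/mol reads 69.3 (electronic energy), 67.3 (zero-point energy added), 66.6 (enthalpy), 76.2 (free energy, harmonic, 1 atm), 74.5 (free energy, low modes after Grimme, 1 M).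

From 1 atm to 1 M both free-energy barriers fall by 1.9 kcal/mol at 298.15 K (RT ln 24.46): in each reaction two molecules become one saddle point. The low modes' treatment after Grimme moves the first reaction's barrier by +0.2 and the second's by +0.2 kcal/mol in the last step, apart from the standard state.

For the insertion of guanidine and the addition of methane, the second reaction's barrier is the higher by 2.2 kcal/mol in electronic energy and the lower by 1.6 kcal/mol in free energy (low modes after Grimme, 1 M): the two have changed places.

With the nitrogen chain on one side and methane on the other, zero-point energy shifts the first reaction's barrier by -1.5 and the second's by -2.0 kcal/mol: the two steps are about the same. Counted off the drawings, guanidine has five bonds to hydrogen and its partner five, the ring compound has seven and methane four; above 2,500 cm-1 the first reaction has ten modes in the two separate molecules and ten at the saddle point, the second eleven and ten; in both the first count equals the number of bonds to hydrogen atoms. In the calculation, the modes above 2,500 cm-1 move the first reaction's barrier by -1.2 and the second's by -4.6 kcal/mol: the second reaction's part is the lower by 3.4 kcal/mol; all other modes together move the first's by -0.3 and the second's by +2.6 kcal/mol. Pairs with a hydrogen on the move in one member alone have been counted: in 72 of 100 pairs of this kind the zero-point step is the lower where a hydrogen is among the atoms whose bonds form or break; in this pair the two steps are about the same.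

Guanidine's insertion closes its ring of four from carbon and nitrogen only, and among the 346 reactions from two molecules with no hydrogen among the atoms whose bonds form or break, whose changing bonds close a ring of four, the zero-point step has a median of +1.3 and its first and last tenth at +0.5 and +2.3 kcal/mol: the first reaction's, -1.5 kcal/mol, lies below the first. H5 goes from C5 to C7, carbon to carbon: -2.0 kcal/mol is the second reaction's zero-point step; the 275 reactions from two molecules, where a hydrogen goes from carbon to carbon, have a median of -0.4, with the first tenth at -1.3 and the last at +0.4 kcal/mol: it lies below the first.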